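`Fc1c(F)c(F)c([C:5]#[N+:6][S-:2])c(F)c1F.FC(F)(F)[C:8]#[CH:1]>>Fc1c(F)c(F)c(-[c:5]2[n:6][s:2][cH:1][c:8]2C(F)(F)F)c(F)c1F`

`Fc1ccccc1[C:5]#[N+:6][S-:2].FC(F)(F)[C:8]#[CH:1]>>Fc1ccccc1-[c:5]1[n:6][s:2][cH:1][c:8]1C(F)(F)F`

Each of the two reactions drawn here, read from left to right, is a 1,3-dipolar cycloaddition of a nitrile sulfide to an alkyne.

What stays the same in both reactions is the alkyne and the reacting chain of the nitrile sulfide. The alkyne has a triple bond between C8, which bears the trifluoromethyl group, and C1, which bears a hydrogen. In the nitrile sulfide, C5 is triple-bonded to N6; N6 carries a formal positive charge and is bonded to S2, which carries a formal negative charge. In the pentafluorophenyl member and the 2-fluorophenyl member alike, two bonds form: C5-C8 and S2-C1. No bond is drawn as breaking, and every atom of the two reactants stands in the product. C5-N6 and C8-C1, both triple in the reactants, remain as ring bonds.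

The one group that differs is the aryl group on C5, an atom that gains a bond. The pentafluorophenyl member has a phenyl ring with fluorine on all five remaining ring carbons. The 2-fluorophenyl member has a phenyl ring with one fluorine, on a ring carbon next to the carbon attached to C5, and hydrogen on the other four.

Each product holds a five-membered isothiazole ring. Going round it, C5 is bonded to N6, N6 to S2, S2 to C1, C1 to C8 and C8 back to C5. In both products the aryl group stands on C5, the trifluoromethyl group on C8 and a hydrogen on C1.

Gaps of 1.0 kcal/mol or less are left uncalled; a barrier means, for both members, the height above the separated molecules; one set of geometries, from B3LYP-D3(BJ)/def2-SVP, serves both levels; the numbers compared are electronic energies in the gas phase.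

At M06-2X/def2-TZVP, the pentafluorophenyl member has a barrier of 7.4 kcal/mol and the 2-fluorophenyl member one of 8.5 kcal/mol: the two lie 1.1 kcal/mol apart, and the pentafluorophenyl member has the lower barrier.

The pentafluorophenyl member's barrier stands at 5.0 kcal/mol and the 2-fluorophenyl member's at 6.3 kcal/mol at ωB97M-V/def2-TZVP: the two lie 1.3 kcal/mol apart, and the pentafluorophenyl member has the lower barrier.

Between M06-2X/def2-TZVP and ωB97M-V/def2-TZVP the two barriers move by -2.4 kcal/mol (the pentafluorophenyl member) and -2.2 kcal/mol (the 2-fluorophenyl member); the gap, the 2-fluorophenyl member's barrier less the pentafluorophenyl member's, goes from +1.1 kcal/mol to +1.3 kcal/mol: a move of 0.2 kcal/mol.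

Across 363 counted pairs of 281 reactions in this class, barriers move by 1.9 kcal/mol in the median, gaps by 0.1 kcal/mol, each taken without its sign; in eight of ten pairs the gap moves by 0.4 kcal/mol at most; counted over the 131 pairs whose gap is called at M06-2X/def2-TZVP: the same order at ωB97M-V/def2-TZVP in 108, the other order in none, too close to call in 23; the count holds this pair too.

As for a further pair of this class, the gap at ωB97M-V/def2-TZVP is estimated as the gap at M06-2X/def2-TZVP, plus or minus 0.4 kcal/mol in eight cases of ten; a barrier by itself moves by 1.9 kcal/mol in the median, at least twice as far as a gap (0.1 kcal/mol); the 0.4 kcal/mol comes from the spread of the gaps' moves and holds nothing of the error of either level.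

Here the gap moves by 0.2 kcal/mol and so lies within the 0.4 kcal/mol that eight of ten keep; the pentafluorophenyl member has the lower barrier at M06-2X/def2-TZVP and at ωB97M-V/def2-TZVP alike: the order holds.

How often such an estimate holds was counted on some computed cases of the class; for further cases it may hold less often.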